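`CC[N+:9](=[CH2:4])[O-:5].O=C1OC[CH:8]=[CH:1]1>>CC[N:9]1[CH2:4][C@@H:1]2C(=O)OC[C@@H:8]2[O:5]1`

`c1ccc([N+:9](=[CH2:4])[O-:5])cc1.O=C1OC[CH:8]=[CH:1]1>>O=C1OC[C@H:8]2[O:5][N:9](c3ccccc3)[CH2:4][C@@H:1]12`

The two reactions drawn here belong to one class: read from left to right, each is a 1,3-dipolar cycloaddition of a nitrone to an alkene.

One group separates the ethyl member from the phenyl member, and it stands on N9: the ethyl member carries an ethyl group there, the phenyl member a phenyl ring. Everything else in the two drawings is the same, except that the products' fused ring systems are drawn as mirror images; the hand is arbitrary, as each reaction gives both enantiomers. Each nitrone has a double bond between N9 and its methylene end, C4, and a single bond from N9 to O5, with a positive charge drawn on N9 and a negative charge on O5. The partner in both members is one alkene, a five-membered unsaturated lactone. Its ring runs from the carbonyl carbon through the ring oxygen and a methylene carbon to C8, then across the double bond to C1, and C1 is bonded to the carbonyl carbon.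

Two bonds form in both members: C4-C1 and O5-C8. C4-N9 drops to a single bond, C1-C8 drops to a single bond, and no bond breaks. N9, the atom that bears the changed group, is the middle atom of the nitrone; it takes no new bond, and its neighbours C4 and O5 each take one. Each product holds two rings that share C1-C8: the lactone, and a five-membered ring of N9, C4, C1, C8 and O5. The ethyl member's product keeps its ethyl group on N9, the phenyl member's its phenyl ring, and neither product carries a formal charge.

One set of geometries, from B3LYP-D3(BJ)/def2-SVP, serves both levels; the kind of energy and the medium stay the same throughout: electronic energy, in the gas phase; gaps of 1.0 kcal/mol or less are left uncalled; a barrier means, for both members, the height above the separated molecules.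

The ethyl member's barrier stands at 8.3 kcal/mol and the phenyl member's at 4.9 kcal/mol at M06-2X/def2-TZVP: the two lie 3.4 kcal/mol apart, and the phenyl member has the lower barrier.

At ωB97M-V/def2-TZVP the barrier is 7.6 kcal/mol for the ethyl member and 4.2 kcal/mol for the phenyl member, a gap of 3.4 kcal/mol with the phenyl member as the lower.

The ethyl member's barrier moves by -0.7 kcal/mol from M06-2X/def2-TZVP to ωB97M-V/def2-TZVP, the phenyl member's by -0.7 kcal/mol; the gap, the phenyl member's barrier less the ethyl member's, stays at -3.4 kcal/mol: no move, to the tenth.

For the 268 pairs counted in this class, which 330 reactions make up, by size, the median move is 0.7 kcal/mol for a barrier and 0.2 kcal/mol for a gap, and eight gaps of ten move by 0.5 kcal/mol or less; where the gap is called at M06-2X/def2-TZVP, in 170 pairs, the order holds at ωB97M-V/def2-TZVP in 159, turns in none and is too close to call in 11; the count holds this pair too.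

Where a further pair of the class comes in, the gap at M06-2X/def2-TZVP carries over to ωB97M-V/def2-TZVP as it is, within 0.5 kcal/mol in eight cases of ten; the barriers themselves move at least twice as far: 0.7 kcal/mol in the median against 0.2 kcal/mol; how true either level is lies outside these numbers.

This pair's gap moves by 0.0 kcal/mol, within the 0.5 kcal/mol that eight of ten keep; the pair's order holds: the phenyl member has the lower barrier at M06-2X/def2-TZVP and at ωB97M-V/def2-TZVP.

How often such an estimate holds was counted on some computed cases of the class; for further cases it may hold less often.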